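`N#CC[N:1]=[N+:5]=[N-:4].C[C:3](CO)=[CH2:9]>>C[C@@:3]1(CO)[N:4]=[N:5][N:1](CC#N)[CH2:9]1`

`N#CC[N:1]=[N+:5]=[N-:4].C[C:3](C)=[CH2:9]>>C[C:3]1(C)[N:4]=[N:5][N:1](CC#N)[CH2:9]1`

Each of the two reactions drawn here, read from left to right, is a 1,3-dipolar cycloaddition of an azide to an alkene.

In the hydroxymethyl member and the methyl member alike, the azide is the same molecule: a chain of three nitrogens, N1, N5 and N4, with a cyanomethyl group on N1, the formal positive charge on N5 and the formal negative charge on N4. Each alkene has the same frame: C9 is a terminal methylene, doubly bonded to C3, and C3 bears one methyl group. In both reactions two new bonds form, N1-C9 and N4-C3, joining the two ends of the azide chain to the two alkene carbons. C9-C3 drops to a single bond, N1-N5 drops to a single bond, and no bond is drawn as breaking. The one group that is changed is the other substituent on C3: a hydroxymethyl group in the hydroxymethyl member, a methyl group in the methyl member. It sits directly on a reacting atom, the carbon that gains the bond to N4. Each product is a triazoline, a five-membered ring of N1, N5, N4, C3 and C9, with a double bond between N4 and N5 and the cyanomethyl group on N1. In the hydroxymethyl member's product C3 is a stereocentre, drawn as one configuration; in the methyl member's product C3 carries two methyl groups.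

A barrier means, for both members, the height above the separated molecules; two barriers that lie 1.0 kcal/mol or less apart count as too close to call; every barrier below is computed at B3LYP-D3(BJ)/def2-SVP in the gas phase; each structure is optimised at B3LYP-D3(BJ)/def2-SVP, and the harmonic frequencies are computed on it at the same level; the free energies are for 298.15 K, each molecule taken as an ideal gas at 1 atm; the free energy, unlike the electronic energy, counts that two separate molecules give up free motion to reach one saddle point.

The barriers in electronic energy are 10.8 kcal/mol for the hydroxymethyl member and 13.2 kcal/mol for the methyl member, a gap of 2.4 kcal/mol with the hydroxymethyl member as the lower.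

In free energy the calculation gives 24.9 kcal/mol for the hydroxymethyl member and 26.5 kcal/mol for the methyl member, a gap of 1.6 kcal/mol with the hydroxymethyl member as the lower.

The change from electronic energy to free energy moves the hydroxymethyl member's barrier by +14.1 kcal/mol and the methyl member's by +13.3 kcal/mol; the gap, the methyl member's barrier less the hydroxymethyl member's, goes from +2.4 kcal/mol to +1.6 kcal/mol: a move of 0.8 kcal/mol.

Over 490 counted pairs, made of 505 reactions of this class, a gap moves by 0.5 kcal/mol in the median where a barrier moves by 13.8 kcal/mol (sizes alone), and by 1.0 kcal/mol or less in eight pairs of ten; the order that is called in electronic energy, in 278 pairs, stands in free energy in 222, is turned round in none and is too close to call in 56; the count holds this pair too.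

If a further pair of this class is in question, the estimate of the gap in free energy is the gap in electronic energy, to within 1.0 kcal/mol in eight cases of ten; the barriers themselves move at least twice as far: 13.8 kcal/mol in the median against 0.5 kcal/mol; what is counted is how the change of the kind of energy carries through a pair, not the error of the harmonic treatment.

This pair's own move of the gap, 0.8 kcal/mol, lies within the 1.0 kcal/mol of eight in ten; the order of the two holds, with the hydroxymethyl member the lower in electronic energy as in free energy.

How often such an estimate holds was counted on some computed cases of the class; for further cases it may hold less often.

Outside that comparison, on the same geometries, the more reliable ωB97M-V/def2-TZVP gives electronic barriers of 18.4 kcal/mol for the hydroxymethyl member and 19.4 kcal/mol for the methyl member. By those values the two barriers are too close to rank. In free energy, by the same corrections as above, they become 32.5 kcal/mol for the hydroxymethyl member and 32.7 kcal/mol for the methyl member, so there the two barriers are too close to rank.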